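`[c:1]1([c:2](n([C@@H]2CCCN(C(CC)=O)C2)c2nc(Nc3cc(c(N4CCN(CC4)C)cc3)C)ncc2[c:7]1[CH3:3])=[O:6])-[c:5]1[cH:8]ccc[c:10]1[Br:9]`

The part that moves is the benzene ring carrying the bromine, which turns about the bond C5-C1 against the pyridone ring. You can find it in this drawing: `[c:1]1([c:2](n([C@@H]2CCCN(C(CC)=O)C2)c2nc(Nc3cc(c(N4CCN(CC4)C)cc3)C)ncc2[c:7]1[CH3:3])=[O:6])-[c:5]1[cH:8]ccc[c:10]1[Br:9]` What happens here is a turn about the bond between two aromatic rings, through the plane. Which atoms guard that bond? Of the four atoms beside the axis, C10 bears a bromine, C8 bears a hydrogen, C7 bears a methyl group and C2 bears a carbonyl oxygen. What does the turn force on them? Going through the plane brings C10 past C2 and C8 past C7. The source of both energies and geometries is a neural network potential, OrbMol v2.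

The forecaster had only the drawing, and reasoned that the groups flanking the bond would push the two rings toward a right angle at the start, though not exactly, as the lone hydrogen on C8 left some room and the bromine could lean a little toward the carbonyl side. In the passage itself, the forecaster pictured the large bromine sliding past O6 while the small H8 slid past the methyl hydrogens, and took the bromine and oxygen contact as the main cost, crowding combined with repulsion between the bromine and the oxygen lone pairs. Oxygen seemed smaller than a methyl group and sat on a widened exterior angle, so this pairing looked less crowded than bromine passing a methyl. The contact of H8 with the methyl group still added real strain, the forecaster reckoned, as the neighbouring fused ring buttressed the methyl and kept it from bending away freely. The transition state was supposed to find relief by splaying C1-C5 away from the bromine, bending the rings out of plane and stretching the central bond, and this softening was to hold the barrier below that of a biaryl fully hindered by methyl-sized groups. Conjugation counted for little either way, being cheap to lose at the start and of small benefit when regained at the planar point. On these grounds the forecaster committed to a barrier of middling height.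

What came out of the calculation? Start with the shape. The angle between the two ring planes goes from about 85° in the form it leaves to 10° at the saddle and to about 90° in the form it reaches. For the twist at the start the forecast was 78°, about 7° too narrow. The torsion C10-C5-C1-C7 measures 170° in the transition state. Now look at the contacts. On the edge where C10 faces C2, the closest contact at the transition state is Br9···O6 at 2.82 Å. Where C8 passes C7, H8···H3 closes to 2.09 Å in the transition state. Did the central bond stretch, as the forecaster pictured? C5-C1 stays at 1.49 Å throughout. Did the splay appear? The angle C5-C1-C2 moves from 115° through 123° at the saddle to 115°.

How much does the passage cost? Values are gas-phase electronic energy, measured from the first minimum, unless said otherwise. The answer is a 30.0 kcal/mol barrier in electronic energy. A single initial conformer underlies the barrier. The guess of 17.0 kcal/mol for the barrier in electronic energy was 13.0 kcal/mol too low. The same passage carries a free energy barrier of 32.1 kcal/mol at 298 K (low modes treated after Grimme). The potential approximates ωB97M-V in def2-TZVPD. Do the two ends differ? The end minus the start comes to 0.1 kcal/mol in electronic energy, and the two count as level. In free energy at 298 K, end minus start is -0.5 kcal/mol. What remains open? Only this passage was computed, not the one that brings C10 past C7.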